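Seeing `c1ccc([C:1]#[N+:6][CH2-:7])cc1.C[C:3]#[C:8]c1ccco1>>C[C:3]1=[C:8](c2ccco2)[C:1](c2ccccc2)=[N:6][CH2:7]1`, the forecaster reasoned that the left-hand molecule would be a strongly nucleophilic dipole. As drawn, from left to right, this step is a 1,3-dipolar cycloaddition of a nitrile ylide to an alkyne. Partner A is `[CH2-:7][N+:6]#[C:1]c1ccccc1`, which bears C1, N6 and C7, and partner B is `C[C:3]#[C:8]c1ccco1`, which bears C3 and C8.

What does the drawing alone settle? Two bonds form, C1-C8 and C7-C3. The drawn product holds a five-membered ring. In that product the phenyl ring stands on C1, the furyl ring on C8 and the methyl group on C3, while C7 is a methylene carbon joined to N6.

Which of the two new bonds should be the tighter one at the transition state? The forecaster reasoned that C7 would carry most of the negative character and would lead the attack on C3. The forecaster argued that the furyl ring should accommodate the partial charge left on C8 as electrons flowed toward it. C7-C3 was therefore expected to be the more developed bond, and C1-C8 should lag behind it.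

Where on the path should the transition state lie? The forecaster judged that partner A would be highly reactive and the step strongly exothermic. An early transition state would be the consequence.

How high should the barrier be? The forecaster reasoned that partner B would offer no electron-withdrawing group to lower its acceptor level. The barrier should then be low but not negligible.

Now the calculation, and the geometry comes up for the opening question. The optimised transition state has C1-C8 measuring 2.48 Å at the transition state. The forecast of 2.55 Å for C1-C8 was 0.07 Å too long, which counts as a hit. For the other new bond, the same structure has C7-C3 measuring 2.45 Å. The forecast of 2.25 Å for C7-C3 was 0.20 Å too short. The finished ring has C1-C8 measuring 1.49 Å at the product end of the path and C7-C3 measuring 1.50 Å.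

How far have the bonds come at that point? Lengths alone leave this open, and by bond order is meant the Wiberg bond order in the IAO basis, by charge the IAO charge, at B3LYP-D3(BJ)/def2-SVP. The computed structure has C1-C8 with a bond order of 0.18 at the transition state and C7-C3 with a bond order of 0.22. Beside these two stand C8-C3 with a bond order of 2.49 and C7-N6 with a bond order of 1.44. C1-C8 stands at 17% of its change in bond order, and C7-C3 stands at 21% of its change in bond order. On average the two forming bonds stand at 19% of their change in bond order. At the transition state, C7-C3 and C1-C8 are about equally far along, with a synchronicity of 0.88 at the transition state. The blind forecast that the transition state would be early holds: this is an early transition state.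

What happens to the charge between the partners? Partner A has given up 0.14 e of charge at the transition state, and partner B has taken up 0.14 e of charge at the transition state. At C1 the path runs from a charge of -0.07 e on C1 at the reactant end of the path to a charge of 0.06 e on C1 at the transition state. Between the frontier orbitals of the partners, the gap from the HOMO of partner B to the LUMO of partner A at B3LYP-D3(BJ)/def2-SVP, 4.3 eV, is smaller than the gap from the HOMO of partner A to the LUMO of partner B at B3LYP-D3(BJ)/def2-SVP, 4.8 eV.

What remains is the energy. Energies are given in electronic energy at ωB97M-V/def2-TZVP//B3LYP-D3(BJ)/def2-SVP in the gas phase, unless something else is named, and a barrier is counted from the separated molecules. The whole step comes with a -94.4 kcal/mol reaction energy in electronic energy between the separate, relaxed molecules of the two sides at ωB97M-V/def2-TZVP//B3LYP-D3(BJ)/def2-SVP in the gas phase.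

The gas phase is one setting among several that the calculation covers. Going from the gas phase to the SMD (solvation model based on density) continuum model of acetonitrile at B3LYP-D3(BJ)/def2-SVP, in electronic energy, raises the barrier, counted from the separated molecules, by 2.5 kcal/mol. Going from the gas phase to the SMD (solvation model based on density) continuum model of toluene at B3LYP-D3(BJ)/def2-SVP, in electronic energy, raises the barrier, counted from the separated molecules, by 2.3 kcal/mol.

That leaves the height of the climb in the gas phase. For the climb itself, the barrier in electronic energy above the separated molecules in the gas phase, always with the saddle point and the minima on both sides as optimised at B3LYP-D3(BJ)/def2-SVP, comes to 5.4 kcal/mol at B3LYP-D3(BJ)/def2-SVP, 3.9 kcal/mol at B3LYP-D3(BJ)/6-31G(d), 6.2 kcal/mol at PBE0-D3(BJ)/def2-TZVP, 9.7 kcal/mol at ωB97X-D/def2-TZVP and 8.2 kcal/mol at ωB97M-V/def2-TZVP. The blind forecast of 11.0 kcal/mol for the barrier in electronic energy above the separated molecules at ωB97M-V/def2-TZVP//B3LYP-D3(BJ)/def2-SVP in the gas phase was 2.8 kcal/mol too high.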